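What will the ring have to pay for this step? That was the forecaster's first thought on seeing `c1(n(c(sc2[c:3]1[cH:5][c:6](c(c2)OC)[O:9][C:2]([CH:7]=[CH2:10])(C)C)=S)C)=O>>O(C1[C:6](=[O:9])[C@@H:5]([CH2:10][CH:7]=[C:2](C)C)[c:3]2c(n(c(=S)sc2C=1)C)=O)C`. The drawing shows the Claisen rearrangement of an allyl aryl ether.

What do the structures show? In the reactant, O9 joins C6 of the benzene ring to C2, and C2 bears two methyl groups and the vinyl group made of C7 and C10. C5 is the ring carbon between C6 and C3, and it carries a hydrogen. The step forms C10-C5 and breaks C2-O9. In the product, O9 is a carbonyl oxygen on C6, the C10-C7 double bond has become single, and C7 and C2 share a double bond.

What did the forecaster make of the cost? The forecaster reasoned that the benzene ring would be given up, and that the new carbonyl at C6 would repay this only in part. The forecaster compared the step with an unsubstituted allyl aryl ether and expected three features to lower the barrier here. The two methyl groups on C2 should stabilise cationic or radical character at that carbon, and they should weaken C2-O9. The product should gain from its trisubstituted alkene. The fused electron-poor heterocycle was thought to give C6-C5 added double-bond character, so breaking up the benzene ring should cost less. The forecaster concluded that the barrier should stand below that of the plain ether.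

What of the lengths at the transition state? The forecaster reasoned that the dimethyl substitution would stretch C2-O9 beyond its length in the parent rearrangement. The forecaster pictured a loose transition state with both partners weakly bound. The forecaster expected C10-C5 to remain long for that reason.

How high is the climb? OrbMol v2 (a neural network potential) yielded the geometries and energies. On the energy of this step, the measure is gas-phase electronic energy, from the minimum on the reactant side, except where stated. The step has a barrier of 30.8 kcal/mol. The blind guess of 29.5 kcal/mol for the barrier ended up 1.3 kcal/mol too low. Its balance comes to a reaction energy of 5.0 kcal/mol between the minima at either end. The path was traced from one starting conformer.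

What does the transition state look like, bond by bond? GFN2-xTB yielded the bond orders, of Wiberg's kind. The two bonds that form and break carry a C10-C5 bond order of 0.33 in the transition structure and a C2-O9 bond order of 0.25. The ring bonds at C5 stand at a C6-C5 bond order of 1.23 and a C5-C3 bond order of 1.20. The remaining bonds carry an O9-C6 bond order of 1.48, a C7-C2 bond order of 1.40 and a C10-C7 bond order of 1.49.

How long is the breaking bond? The optimised structures show C2-O9 at 1.46 Å at the reactant end and C2-O9 measuring 2.13 Å at the saddle point. The forecast of 2.38 Å for C2-O9 came out 0.25 Å too long.

And the forming bond? Here the calculation gives C10-C5 measuring 1.57 Å at the path's product end and C10-C5 measuring 2.17 Å at the transition state. The forecast of 2.42 Å for C10-C5 ended up 0.25 Å too long. The potential approximates ωB97M-V with def2-TZVPD. The energy of the saddle point was lowered by three tenths of a kcal/mol, to agree with DFT on like steps.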